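Two new bonds have to be made in `Clc1cccc([N:4]=[N+:9]=[N-:8])c1.C[C:3]1=[CH:2]C1>>C[C@@:3]12C[C@@H:2]1[N:8]=[N:9][N:4]2c1cccc(Cl)c1`: N4-C3 and N8-C2. Nothing has to break outright, and the rest of the change lies in bond order. N4-N9 drops to a single bond, and C3-C2 drops to a single bond. N8-N9 is drawn double on both sides of the arrow.

The left-hand molecule is an azide. Its chain of three nitrogens runs N4, N9, N8: N4 is bonded to a benzene ring that carries a chlorine atom meta to it, N9 is the central atom with a formal positive charge, and N8 is the end atom with a formal negative charge. The right-hand molecule is a cyclopropene: C3 bears a methyl group, C2 bears one hydrogen, and the third ring atom is an unlabelled methylene carbon.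

The two ends of the nitrogen chain, N4 and N8, are the atoms that meet the two ring carbons, so the azide adds across the double bond. N4, with its aryl ring, goes to the methyl-bearing C3, and N8 goes to C2, which keeps its hydrogen. The product carries no formal charges. As drawn, it has a five-membered ring of N4, N9, N8, C2 and C3, fused at C3-C2 to the three-membered ring, which survives with its methylene carbon. At the saddle point, the reacting atoms form a ring of five atoms. How high is the barrier to this ring closure?

Each number in a solvent rests on single points at the gas-phase geometries, in electronic energy at B3LYP-D3(BJ)/def2-SVP, and is set against the gas phase; the barrier is counted from the complex of the two partners; up to 0.5 kcal/mol counts as about the same. The calculation finds a barrier of 15.6 kcal/mol in the gas phase. Acetonitrile raises the barrier by 0.3 kcal/mol in the conductor-like model and lowers it by 0.4 kcal/mol in SMD: both count as about the same as in the gas phase. Toluene raises the barrier by 0.1 kcal/mol in the conductor-like model and lowers it by 0.7 kcal/mol in SMD: the first counts as about the same as in the gas phase. Acetonitrile and toluene leave the barrier about where the other does, 0.2 kcal/mol apart, both in the conductor-like model. By charge is meant the IAO charge. The labelled atoms are N4, N9 and N8 of the azide chain and C3 and C2 of the ring double bond as drawn; at them N4-C3 and N8-C2 form, while N4-N9 and C3-C2 each drop to a single bond. At the transition state the labelled atoms bear 0.21 e less charge, signs aside, than at the reactant end of the path. In every 100 steps computed alike whose labelled atoms bear over 0.10 e less charge, signs aside, at the transition state, acetonitrile in the conductor-like model lowers the barrier in 31, raises it in 33 and leaves it about the same in 36: this step belongs to the 36 with about the same barrier; in SMD acetonitrile leaves this step's barrier about the same.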